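Start with the six-membered ring on the left of `CO[C:6]1=[C:2](Cl)[CH2:5][C:9](=O)[O:4][CH2:3]1>>CO[C:6]([C:2](Cl)=[CH2:5])=[CH2:3].O=[C:9]=[O:4]` and read off what sits on it. Walk round it in order: C6, C2, C5, C9, O4, C3, and back to C6. C6 carries a methoxy group, C2 carries a chlorine, and a double bond joins these two carbons. Next to them stand two methylene carbons: C5 beside C2, and C3 beside C6. C5 is bonded to C9, the carbonyl carbon of the ester group, and C3 is bonded to O4, the ring oxygen of that same ester. The ring is therefore a lactone, with each methylene carbon tied to one end of the ester unit.

What changes on the way to the right-hand side? C5-C9 breaks and C3-O4 breaks, so the ring is gone and the ester unit leaves as carbon dioxide. C2-C6 drops to a single bond, while C5-C2 and C6-C3 each rise to a double bond. O4-C9 rises to a double bond as well. On the right of the arrow, C6 still carries the methoxy group, C2 still carries the chlorine, and C5 and C3 are the two methylene ends of the diene.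

The step drawn here, read from left to right, is a retro-hetero-Diels-Alder loss of carbon dioxide from a 3,6-dihydro-2-pyranone to a diene.

What would you predict with only these drawings in hand? The forecaster reasoned that the electrons would shift around the ring in one cycle. It expected a single transition state with both ring bonds stretched at once and no intermediate.

Would both bonds go at the same pace? The forecaster judged C3-O4 to be the more polar and intrinsically weaker of the two. It reasoned that stretching C3-O4 would place partial positive character on C3 and that this would spread over the allylic unit through C6 and C2. It pictured O4 carrying the negative end as part of the ester. It reasoned, mistakenly, that cleaving C5-C9 would push negative charge onto a carboxylate fragment at a high cost; it is cleaving C3-O4 that would give a carboxylate, a group that holds negative charge well. It expected C3-O4 to run ahead and C5-C9 to lag behind it in that same transition state.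

How far along should that transition state come? It was expected to sit roughly midway, with both bonds clearly lengthened.

And how high should the climb be? The forecaster reasoned that two ring bonds had to loosen before the strong carbon dioxide bonds paid anything back. It thought that the loss of the ester conjugation would add to the cost. From there it guessed a figure for the barrier.

Now you follow the path itself, from the lactone toward the diene and carbon dioxide. Barriers are counted from the minimum at the reactant end of the path; unless something else is named they are given in electronic energy, in the gas phase, at B3LYP-D3(BJ)/def2-SVP. By bond order is meant the Wiberg bond order in the IAO basis. Keep your eye on the two ring bonds that break, C5-C9 and C3-O4.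

Where does the saddle point of the climb lie? The transition state comes at 49% of the stretch of the path in which the bonds change. At the saddle point, set the lengths and the bond orders side by side: 49% into the stretch of the path in which the bonds change, the electronic energy at B3LYP-D3(BJ)/def2-SVP in the gas phase stands at 40.5 kcal/mol above the minimum at the reactant end of the path; C5-C9 is 1.72 Å long (bond order 0.68), C3-O4 is 2.18 Å long (0.29).

How high is that saddle point? The calculation gives a barrier in electronic energy above the minimum at the reactant end of the path at B3LYP-D3(BJ)/def2-SVP in the gas phase that comes to 40.5 kcal/mol. Beside it stands a barrier in electronic energy above the minimum at the reactant end of the path at ωB97M-V/def2-TZVP//B3LYP-D3(BJ)/def2-SVP in the gas phase that comes to 45.8 kcal/mol. The blind forecast of 36.0 kcal/mol for the barrier in electronic energy above the minimum at the reactant end of the path at B3LYP-D3(BJ)/def2-SVP in the gas phase was 4.5 kcal/mol too low.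

Now the placing of the saddle point along the way: the blind forecast that the transition state would be central holds: judged by how far the bond changes have come, the transition state is central.

Do the two bonds break together, or one after the other? The forecast that C3-O4 would change before C5-C9 along the path holds: along the path C5-C9 lags behind C3-O4. Each bond has its own mark: C3-O4 reaches half of its change at 38% of the stretch of the path in which the bonds change, and C5-C9 reaches half of its change at 62% of that stretch.

What of the shape of the whole profile? The blind forecast that the path would run in one stage holds: the path has a single stage.

Go on along the path and check the same two bonds again, with the energy beside them: 76% into the stretch of the path in which the bonds change, the electronic energy at B3LYP-D3(BJ)/def2-SVP in the gas phase stands at 30.8 kcal/mol above the minimum at the reactant end of the path; C5-C9 is 2.02 Å long (bond order 0.28), C3-O4 is 2.39 Å long (0.06). The point at 76% of that stretch is not the path's end: its energy stands 33.8 kcal/mol above the minimum at the product end of the path. For the step as a whole, the calculation finds a reaction energy of -3.0 kcal/mol in electronic energy between the minima at the two ends of the path at B3LYP-D3(BJ)/def2-SVP in the gas phase.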